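Let us put `O=[C:3]1[N:9]=N[C:2](O)=[C:4]1O` on the board and read what surrounds the reacting atoms. The molecule is a ring of five atoms. C3 is a carbonyl carbon, bonded to C4 on one side and to N9 on the other. N9 is doubly bonded to a second nitrogen, and that nitrogen is attached to C2. C2 carries a hydroxyl group and is drawn with a double bond to C4, which carries a hydroxyl group of its own.

Now the product, `O=[C:3]=[C:4](O)[C:2]1(O)N=[N:9]1`. C2-N9 forms, so C2 and the two nitrogens make a ring of three atoms. C3-N9 breaks, and the carbonyl carbon is left outside that small ring. C2-C4 drops to a single bond. C3-C4 rises to a double bond, so C3 ends up doubly bonded to oxygen and to C4 alike. At the saddle point the reacting atoms C2, C4, C3 and N9 form a ring of four atoms: N9 passes from one end of the three-carbon chain to the other.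

How high is the climb for such a shift, and how much does the number depend on the level named with it? Before any energy goes on the board we fix our convention: unless something else is named, an energy here is an electronic energy at B3LYP-D3(BJ)/def2-SVP in the gas phase, and a barrier is counted from the minimum at the reactant end of the path. The saddle point and the minima on both sides were optimised at B3LYP-D3(BJ)/def2-SVP, and every other level is a single point on those geometries.

At the geometry's own level we write down a barrier of 55.9 kcal/mol in electronic energy above the minimum at the reactant end of the path at B3LYP-D3(BJ)/def2-SVP in the gas phase. The product side of the path comes with a 35.6 kcal/mol reaction energy in electronic energy between the minima at the two ends of the path at B3LYP-D3(BJ)/def2-SVP in the gas phase.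

We begin the other levels with the one whose name is closest, where the calculation finds a barrier of 55.6 kcal/mol in electronic energy above the minimum at the reactant end of the path at B3LYP/def2-SVP//B3LYP-D3(BJ)/def2-SVP in the gas phase. As for the shift, set against B3LYP-D3(BJ)/def2-SVP, B3LYP/def2-SVP//B3LYP-D3(BJ)/def2-SVP moves the barrier, counted from the minimum at the reactant end of the path, by 0.3 kcal/mol, which counts as about the same, both in electronic energy in the gas phase. The reaction energy next to it is a 35.1 kcal/mol reaction energy in electronic energy between the minima at the two ends of the path at B3LYP/def2-SVP//B3LYP-D3(BJ)/def2-SVP in the gas phase.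

Next on the board is a barrier of 57.8 kcal/mol in electronic energy above the minimum at the reactant end of the path at M06-2X/def2-TZVP//B3LYP-D3(BJ)/def2-SVP in the gas phase. Here set against B3LYP-D3(BJ)/def2-SVP, M06-2X/def2-TZVP//B3LYP-D3(BJ)/def2-SVP raises the barrier, counted from the minimum at the reactant end of the path, by 1.8 kcal/mol, both in electronic energy in the gas phase. For the two ends of the path we note a 29.6 kcal/mol reaction energy in electronic energy between the minima at the two ends of the path at M06-2X/def2-TZVP//B3LYP-D3(BJ)/def2-SVP in the gas phase.

The remaining level yields a barrier of 56.9 kcal/mol in electronic energy above the minimum at the reactant end of the path at ωB97M-V/def2-TZVP//B3LYP-D3(BJ)/def2-SVP in the gas phase, beside a 32.0 kcal/mol reaction energy in electronic energy between the minima at the two ends of the path at ωB97M-V/def2-TZVP//B3LYP-D3(BJ)/def2-SVP in the gas phase. For this entry, set against B3LYP-D3(BJ)/def2-SVP, ωB97M-V/def2-TZVP//B3LYP-D3(BJ)/def2-SVP moves the barrier, counted from the minimum at the reactant end of the path, by 0.9 kcal/mol, which counts as about the same, both in electronic energy in the gas phase.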